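Two bonds carry the step `CO/[CH:1]=[CH:9]/[CH2:4][O:8][C:3](C)=[CH2:7]>>CO[C@@H:1]([CH2:7][C:3](C)=[O:8])[CH:9]=[CH2:4]`: C7-C1 has to be made and O8-C4 has to be broken. What does that ask of the chain? Read along it with me. What stands at C1? You find a methoxy group, one hydrogen and a double bond to C9. C9 is joined to C4, a methylene carbon, and C4 is joined to O8. O8 is the ether oxygen that links this half to C3. And C3? It bears a methyl group and a double bond to C7, a methylene end. You have one open chain of six heavy atoms, C1, C9, C4, O8, C3 and C7, with a double bond at each end.

What happens when C7 joins C1? C7-C1 forms, and O8-C4 breaks in the same step. That leaves four bonds to change their order. C3-O8 rises to a double bond, and O8 becomes the oxygen of a ketone. C7-C3 drops to a single bond, and C7 is now a methylene carbon between C3 and C1. C4-C9 rises to a double bond, and C9-C1 drops to a single bond. Count the double bonds: you have two on each side of the arrow, in new places.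

What do you get? C9 and C4 are now a vinyl group on C1. Where does the methoxy group end up? On C1, where it began. C1 carries that methoxy group, one hydrogen, the vinyl group and C7: four different groups, a stereocentre as drawn. C3 keeps its methyl group. No hydrogen moves, and no atom bears a formal charge as drawn on either side. Neither end of the reaction holds a ring as drawn. At the saddle point the reacting atoms form a ring of six atoms, a boat.

No structure was relaxed in a solvent: each number there rests on single points at the gas-phase geometries and is set against the gas phase; energies are electronic, at B3LYP-D3(BJ)/def2-SVP, the barrier counted from the minimum at the reactant end of the path; 0.5 kcal/mol or less counts as about the same. The calculation finds a barrier of 28.2 kcal/mol in the gas phase. With the conductor-like model, acetonitrile lowers the barrier by 2.4 kcal/mol; toluene lowers it by 1.2 kcal/mol. With SMD, acetonitrile lowers the barrier by 2.0 kcal/mol; toluene lowers it by 1.1 kcal/mol. Which of the two continuum models is used, the conductor-like one or SMD, moves the barrier by no more than 0.5 kcal/mol for either solvent. Charges are IAO charges. The labelled atoms are the six of the chain as drawn, C1, C9, C4, O8, C3 and C7: at them C7-C1 forms, O8-C4 breaks, C3-O8 and C4-C9 rise to double bonds, and C7-C3 and C9-C1 drop to single bonds. Signs aside, the labelled atoms bear 0.30 e more charge at the transition state than at the reactant end of the path. Take 100 steps computed alike whose labelled atoms bear over 0.10 e more charge, signs aside, at the transition state: acetonitrile in the conductor-like model lowers the barrier in 64 of them, leaves it about the same in 21 and raises it in 15; this step is among the 64 with the lower barrier; in SMD acetonitrile lowers this step's barrier.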